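Bonds to make and break, read off `c1ccc([C:2]#[N+:7][CH2-:6])cc1.FC(F)(F)[C:3]#[N:1]>>FC(F)(F)[C:3]1=[N:1][CH2:6][N:7]=[C:2]1c1ccccc1`: C2-C3 and C6-N1 are new, and the triple bonds of both molecules are gone. As drawn, from left to right, this step is a 1,3-dipolar cycloaddition of a nitrile ylide to a cyano group.

Left-hand molecule first, the ylide: a phenyl ring on C2, a triple bond from C2 to N7, and a single bond from N7 to the methylene carbon C6. It carries formal charges on two neighbouring atoms as drawn, plus on N7 and minus on C6. The other molecule is the nitrile: C3 bears a trifluoromethyl group, and N1 is its terminal nitrogen, joined to C3 alone by a triple bond. Neither of its atoms carries a formal charge.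

Now the pairing. C2-C3 is carbon to carbon, and it links the phenyl-bearing atom to the trifluoromethyl-bearing atom. C6-N1 is carbon to nitrogen, and it puts the methylene group on the nitrile nitrogen. Every pair of atoms bonded on the left is still bonded on the right.

Product side: one neutral molecule, with no formal charges anywhere in the drawing. C3-N1 is drawn double there, and the link from C2 to N7 is drawn double as well. C6 stands between the two nitrogen atoms as a methylene carbon. The product's ring is five-membered, with three carbon atoms and two nitrogen atoms.

The class is one in which two molecules become one; everything here is at B3LYP-D3(BJ)/def2-SVP in the gas phase, the geometries and harmonic frequencies too; both reaction energies are differences between the separate, relaxed molecules of the two sides, product side less reactant side; 298.15 K, every species an ideal gas at 1 atm. This step's reaction energy: -70.6 kcal/mol in electronic energy, -51.5 kcal/mol in free energy; the correction is +19.1 kcal/mol. +15.3 kcal/mol is the entropy term by itself: two freely moving molecules have become one, which trades translation and rotation for vibration; the rest of the correction, +3.8 kcal/mol, is zero-point energy and thermal enthalpy. Leaving the class aside and counting all 22,021 computed steps in which two molecules become one, none larger than 28 non-hydrogen atoms, the middle one of the corrections is +18.1 kcal/mol; four in five stay between +16.1 kcal/mol and +19.7 kcal/mol; a step of an unknown class can go by this: add 18.1 kcal/mol to its electronic reaction energy, give or take 2.0 kcal/mol. That count is mostly of cycloadditions, though, and a whole class of any kind can lie outside its margin, often at about 15 kcal/mol. Narrowed to this class (39 counted steps) the median correction is +18.8 kcal/mol and four in five fall between +18.3 kcal/mol and +19.8 kcal/mol; the step told here stands inside that range. The class's rule gives a further step's reaction energy in free energy as its electronic reaction energy plus 18.8 kcal/mol, give or take 1.0 kcal/mol (how far that range reaches from its median); a margin here is on the correction alone, not on the reaction energy's own accuracy. On this step, by the count of molecules alone, -70.6 kcal/mol plus 18.1 kcal/mol gives -52.5 kcal/mol, 1.0 kcal/mol from the computed -51.5 kcal/mol: inside the count's margin of 2.0 kcal/mol. The class's rule, worked likewise: -70.6 kcal/mol plus 18.8 kcal/mol gives -51.8 kcal/mol, 0.3 kcal/mol from the computed -51.5 kcal/mol, inside the class's margin of 1.0 kcal/mol; the nearer estimate is the class's.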